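`CC(C)[C:2]([C:6](=[OH+])[CH:5]=[CH2:3])=[CH2:4]`

Which of the bonds C3-C4, C3-C5 and C2-C4 are made and which broken in `CC(C)[C:2]([C:6](=[OH+])[CH:5]=[CH2:3])=[CH2:4]>>CC(C)[C:2]1=[C:6](O)[CH+:5][CH2:3][CH2:4]1`, and what do the reacting atoms carry on either side? The step drawn here, read from left to right, is a Nazarov cyclisation. One bond has to be made: C3-C4. C3-C5 drops to a single bond, and C2-C4 drops to a single bond. Both of these atom pairs stay bonded, so nothing is broken outright. The reactant is an open-chain ketone protonated on oxygen, so the formal positive charge stands on that oxygen, which is double-bonded to C6. C6 is the carbonyl carbon and carries two arms. One arm is a vinyl group: C5 bears one hydrogen and is double-bonded to the methylene end C3. The other arm starts at C2, which bears an isopropyl group and is double-bonded to the methylene end C4. The carbon chain C3, C5, C6, C2, C4 thus has five atoms in a row, from one methylene end to the other, and the isopropyl group is its one carbon substituent. The drawn product is a five-membered carbon ring. The new bond C3-C4 closes it, and C3 and C4 stand in it as two adjacent methylene groups. C5 keeps its one hydrogen and now bears the formal positive charge. C6 bears a hydroxyl group, and the one double bond of the ring joins it to the carbon that bears the isopropyl group. B3LYP-D3(BJ)/def2-SVP, gas phase, for energies, geometries and harmonic frequencies alike; in this class one molecule passes through the saddle point, and both barriers count from the reactant at its lowest located minimum. Zero-point energy is what a molecule's vibrations keep at absolute zero; a barrier takes in its change from starting point to saddle point. 13.9 kcal/mol in electronic energy, 13.0 kcal/mol with zero-point energy: a correction of -0.9 kcal/mol. Four in five of 133 counted reactions of the class show a correction from -1.0 kcal/mol to -0.5 kcal/mol, median -0.8 kcal/mol. For a further reaction of the class: its electronic barrier less 0.8 kcal/mol, margin 0.3 kcal/mol: enough in at least four of five counted reactions. Here: 13.9 kcal/mol less 0.8 kcal/mol leaves 13.1 kcal/mol, against 13.0 kcal/mol computed: 0.1 kcal/mol apart, inside the margin.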